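I put the structures in front of me: `n1c2c(C[N:7](CCC[CH2:8][Br:9])[C@H](C)C(=O)O)cc(Br)cc2nc(O)c1O>>OC([C@@H](C)[N+:7]1([CH2:8]CCC1)Cc1c2nc(O)c(O)nc2cc(c1)Br)=O.[Br-:9]`. Seeing them, the forecaster thought that N7 would attack C8 from the back and that bromide would leave. The drawing shows a ring closure in which an amine drives out bromide from its own chain. I read off what must change: N7-C8 forms and C8-Br9 breaks. The drawn product holds a five-membered ring. I check the charges too. The reactant is neutral, and the products are a cation and a bromide anion.

Now I follow the forecaster's reasoning, one step at a time. The forecaster reasoned that charge would separate in this step. It expected that charge to lack stabilization in the gas phase, so it expected a late transition state. The forecaster expected ring closure to help. It thought the branched carbon and the benzylic arm on N7 would make a poorer nucleophile. The forecaster argued that the carboxylic acid and the electron-poor ring would draw electron density away from the nitrogen. Those effects should push the barrier up a little. The forecaster reasoned that the departing bromide would stay close to the new ammonium center. It expected that attraction to lower the barrier noticeably, and it thought the acidic hydrogen of the carboxylic acid could help stabilize the developing negative charge. The forecaster judged that some of this help might be present in the reactant as well. It balanced these factors into one figure for the barrier. It expected C8-Br9 to be well stretched and N7-C8 to be fairly advanced.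

That is the reasoning. I turn to the calculation.

The neural network potential OrbMol v2 gave both energies and geometries. The zero is the reactant-side minimum, with gas-phase free energy (Grimme's treatment of low modes, at 298 K and 1 atm).

How high is the step? I find a 21.8 kcal/mol barrier. The blind guess of 23.0 kcal/mol for the barrier lies 1.2 kcal/mol over the calculated value. A single initial conformer underlies the barrier.

For the overall step I note a reaction energy that comes to 5.9 kcal/mol from start to end of the path, where the products remain together as an ion pair.

Now the geometry. I begin with the bond that breaks. The reactant has C8-Br9 at 1.96 Å at the path's start. The saddle point has C8-Br9 of length 2.57 Å at the saddle. The guess of 2.55 Å for C8-Br9 is 0.02 Å shorter than the calculated value.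

I want one more measure of that bond. Wiberg bond orders come from GFN2-xTB. On that scale the saddle point shows a bond order of 0.51 for C8-Br9 in the transition state.

The bond that forms comes next. The product has N7-C8 of length 1.53 Å at the product end. The saddle point shows a bond order of 0.33 for N7-C8 at the saddle and an N7-C8 distance of 2.08 Å at the saddle point. The forecast of 2.05 Å for N7-C8 is 0.03 Å shorter than the calculated value. The potential approximates ωB97M-V with def2-TZVPD. The reaction energy is uphill only because nothing solvates the ions in the gas phase: in a polar solvent such a ring closure runs downhill, to the ammonium salt.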